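In the diene `CC/[CH:4]=[CH:9]/[CH:3]=[CH2:6]`, C4 carries an ethyl group and C6 is an unsubstituted methylene end. C9 and C3 lie between them. In the alkene `N#C/[CH:8]=[CH:1]/C#N`, C8 and C1 each carry one cyano group, and the two cyano groups are drawn on opposite sides of the double bond.

What has to change on the way to `CC[C@H:4]1[CH:9]=[CH:3][CH2:6][C@H:8](C#N)[C@H:1]1C#N`? Two new bonds appear: C6-C8 forms at the methylene end, and C4-C1 forms at the carbon with the ethyl group. C6-C3, C9-C4 and C8-C1 each drop to a single bond, while C3-C9 rises to a double bond. The product is drawn as a ring of six carbons, with the ethyl group and the two cyano groups on three neighbouring carbons.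

At the saddle point the reacting atoms form a ring of six atoms. This structure, like the minima on both sides, was optimised at B3LYP-D3(BJ)/def2-SVP; the other levels are single points on those structures.

How high is the climb from the two molecules to this saddle point, and how does the number differ from one level to another? A convention is needed here: unless something else is named, an energy here is an electronic energy at B3LYP-D3(BJ)/def2-SVP in the gas phase, and a barrier is counted from the separated molecules.

For the climb itself, with the saddle point and the minima on both sides kept as optimised at B3LYP-D3(BJ)/def2-SVP, the barrier in electronic energy above the separated molecules in the gas phase comes to 9.2 kcal/mol at B3LYP-D3(BJ)/def2-SVP, 14.5 kcal/mol at ωB97M-V/def2-TZVP and 13.9 kcal/mol at ωB97X-D/6-311+G(d,p).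

What does the step give back once both bonds are closed? At the geometry's own level the answer is a reaction energy in electronic energy between the separate, relaxed molecules of the two sides at B3LYP-D3(BJ)/def2-SVP in the gas phase that comes to -44.3 kcal/mol. The second level yields a reaction energy in electronic energy between the separate, relaxed molecules of the two sides at ωB97M-V/def2-TZVP//B3LYP-D3(BJ)/def2-SVP in the gas phase that comes to -49.0 kcal/mol. The third level has a reaction energy in electronic energy between the separate, relaxed molecules of the two sides at ωB97X-D/6-311+G(d,p)//B3LYP-D3(BJ)/def2-SVP in the gas phase that comes to -49.3 kcal/mol.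

How does each barrier stand against that of the geometry's own level? For the second level, going from B3LYP-D3(BJ)/def2-SVP to ωB97M-V/def2-TZVP//B3LYP-D3(BJ)/def2-SVP, in electronic energy in the gas phase, raises the barrier, counted from the separated molecules, by 5.3 kcal/mol. For the third level, going from B3LYP-D3(BJ)/def2-SVP to ωB97X-D/6-311+G(d,p)//B3LYP-D3(BJ)/def2-SVP, in electronic energy in the gas phase, raises the barrier, counted from the separated molecules, by 4.7 kcal/mol.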